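I start at the reactant end of the path, where every bond stands as drawn. Here is the step: `C/[CH:2]=[N+:6](/C)[O-:7].C/[CH:9]=[CH:4]/C1OCCO1>>C[C@@H:2]1[N:6](C)[O:7][C@@H:4](C2OCCO2)[C@@H:9]1C`. Two molecules go in, and I take them one at a time.

One is the nitrone `C/[CH:2]=[N+:6](/C)[O-:7]`. C2 carries a methyl group and one hydrogen, and it is double-bonded to N6. N6 carries a second methyl group and O7. N6 has the formal plus charge, O7 the formal minus charge. C2, N6 and O7 form a chain of three atoms.

The other is the alkene `C/[CH:9]=[CH:4]/C1OCCO1`. C9 and C4 share the double bond. C9 carries a methyl group. C4 carries a five-membered ring with two oxygen atoms in it, and that ring stands unchanged on the right of the arrow.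

The step drawn here, read from left to right, is a 1,3-dipolar cycloaddition of a nitrone to an alkene.

Now I read the right-hand side. The new ring holds C2, N6, O7, C4 and C9, five atoms in all. I count what that takes. C2-C9 forms. O7-C4 forms. C2-N6 drops to a single bond, and C9-C4 drops to a single bond. N6 and O7 are drawn neutral there, so the formal charges are gone. The three methyl groups stay on C2, N6 and C9.

That is the bookkeeping of the drawn structures. Now I fix my terms. Unless the sentence names something else, read every energy as electronic energy at B3LYP-D3(BJ)/def2-SVP in the gas phase and every barrier as measured from the complex of the two partners. Also, by bond order is meant the Wiberg bond order in the IAO basis, by charge the IAO charge.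

I take the two pairs of atoms that have to meet, C2 with C9 and O7 with C4. Where do they stand near the start of the stretch?

2% into the stretch of the path in which the bonds change, the electronic energy at B3LYP-D3(BJ)/def2-SVP in the gas phase stands at 7.9 kcal/mol above the complex of the two partners; C2-C9 is 2.79 Å long (bond order 0.05), O7-C4 is 2.53 Å long (0.06).

Where does the transition state lie?

The transition state lies at 50% of the stretch of the path in which the bonds change. Judged by how far the bond changes have come, the transition state is early. The path runs in one stage.

How high is the transition state?

The calculation gives a barrier of 20.0 kcal/mol at B3LYP-D3(BJ)/def2-SVP in the gas phase, in electronic energy, above the complex of the two partners. Beside it I set a barrier of 24.1 kcal/mol at ωB97M-V/def2-TZVP//B3LYP-D3(BJ)/def2-SVP in the gas phase, in electronic energy, above the complex of the two partners.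

I go on to the product side of the saddle point and look at C2 with C9 and O7 with C4 once more.

99% into the stretch of the path in which the bonds change, the electronic energy at B3LYP-D3(BJ)/def2-SVP in the gas phase stands at 9.9 kcal/mol below the complex of the two partners; C2-C9 is 1.61 Å long (bond order 0.93), O7-C4 is 1.57 Å long (0.87).

The path goes on beyond the point at 99% of that stretch: the energy there is still 9.9 kcal/mol above the minimum at the product end of the path. I end with a reaction energy of -19.8 kcal/mol at B3LYP-D3(BJ)/def2-SVP in the gas phase, in electronic energy, between the minima at the two ends of the path.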